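What happens at the reacting atoms of `CC(C)N[CH2:4][C:7]#[N:3]>>CC(C)N[CH2:4][N+:3]#[C-:7]`, and what is the height of its barrier? C4-N3 has to form and C4-C7 has to break. The class of this step gathers steps that start from one molecule, drawn from two public data sets and recomputed at one level, in each of which, as here, a carbon-nitrogen bond forms and a carbon-carbon bond breaks. The class takes in which changing bonds share an atom and leaves out all else in a structure; in size the members go up to 10 non-hydrogen atoms. The reactant is a nitrile that also holds a secondary amine. Its amine nitrogen carries an isopropyl group, one hydrogen and the methylene carbon C4. C4 bears two hydrogens and stands between that amine nitrogen and the nitrile carbon C7. C7 has a single bond to C4 and a triple bond to N3, and it bears no other atom. N3 is the terminal atom of the chain, with no hydrogen on it. Neither C7 nor N3 carries a formal charge in the reactant, and C7 stands between C4 and N3. The cyano unit is attached through its carbon in the reactant. The product, an isomer of the reactant, is an isocyanide, with the unit attached through its nitrogen: C4 now bears N3 in the place of C7, N3 has C4 and C7 as its neighbours and carries a formal positive charge, and C7 is the terminal atom and carries a formal negative charge. In this class one molecule passes through the saddle point; level, geometries and harmonic frequencies: B3LYP-D3(BJ)/def2-SVP; an ideal gas, 298.15 K, 1 atm; barriers count from the minimum at the reactant end of the path. A free energy of activation holds more than the electronic barrier: the changes in zero-point energy and thermal enthalpy, and the entropy change times minus the temperature. This step's barrier: 45.7 kcal/mol in electronic energy, 44.0 kcal/mol in free energy; the correction is -1.7 kcal/mol. By itself the entropy term is -0.3 kcal/mol: on one molecule's way to the saddle point, translation and nearly all rotation stay as they were. 250 of this class's steps give a median correction of -2.0 kcal/mol; their middle four fifths span -3.3 kcal/mol to -1.3 kcal/mol; the step told here lies inside that range. For a further step of the class: its electronic barrier less 2.0 kcal/mol, margin 1.3 kcal/mol: enough in at least four of five counted steps. 45.7 kcal/mol less 2.0 kcal/mol leaves 43.7 kcal/mol; computed: 44.0 kcal/mol; the gap, 0.3 kcal/mol, lies inside the margin.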